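The forecaster saw the two drawn structures, the list of bonds that change, the level and the medium; no energy, length or bond order of the calculation was available to it. The reactant `C[C:3](=O)[NH:6]/[C:9](C)=[CH:4]\O` carries an acetyl group on N6, and N6 is joined to C9, which is doubly bonded to the hydroxyl-bearing carbon C4. In the product `[H]/[N:6]=[C:9](\C)[C@@H:4](O)[C:3](C)=O` the acetyl carbon C3 sits on C4. C3-C4 forms, N6-C3 breaks, N6-C9 rises to a double bond, and C9-C4 drops to a single bond. The reacting atoms C3, N6, C9 and C4 close a ring of four atoms at the transition state.

The forecaster reasoned that a four-centre acyl shift is a tight arrangement and that the barrier should therefore be high. It mistakenly thought that the hydroxyl group on C4 would make that carbon nucleophilic toward C3, though a hydroxyl group donates to the far alkene carbon, here C9; it also thought that the lone pair on N6 could push the acyl group out. The forecaster judged that cleaving the amide bond would still be costly, and it reasoned toward its barrier from these opposing effects. For the geometry, the forecaster pictured C3 roughly midway between its two termini. The forming bond was expected to be somewhat longer than the breaking one, since the forecaster thought that the bond to nitrogen starts out shorter and would be kept tight by the amide group. The forecaster assumed that reactant and product would be roughly balanced in energy, so a central transition state was expected.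

The optimised saddle point has a single imaginary frequency of 528i cm-1. The new bond appears as C3-C4 at 1.99 Å at the transition state, against C3-C4 at 1.54 Å at the product end of the path. On this distance, the blind forecast of 2.10 Å for C3-C4 at the transition state is 0.11 Å longer than the calculated value and counts as a hit. The bond to nitrogen starts with N6-C3 at 1.39 Å at the reactant end of the path, and the saddle point has N6-C3 at 1.53 Å at the transition state. The forecast of 1.95 Å for N6-C3 is 0.42 Å longer than the calculated value.

How far each bond has come is a matter of bond orders; charges are IAO charges and bond orders are Wiberg bond orders in the IAO basis, at B3LYP-D3(BJ)/def2-SVP. In the calculation C3-C4 stands at 50% of its change in bond order at the transition state, while N6-C3 stands at 29% of its change in bond order. For the pair, on average the two forming and breaking bonds stand at 40% of their change in bond order. As to the position of the saddle point along the path, the blind forecast that the transition state would be central does not hold: this is an early transition state.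

The height of the saddle point remains, and for the energies what follows is electronic energy at ωB97M-V/def2-TZVP on geometries from B3LYP-D3(BJ)/def2-SVP in the gas phase wherever nothing else is named, with each barrier counted from the minimum at the reactant end of the path. The climb from the reactant comes out as a barrier of 56.0 kcal/mol in electronic energy above the minimum at the reactant end of the path at ωB97M-V/def2-TZVP//B3LYP-D3(BJ)/def2-SVP in the gas phase. For this quantity, the blind forecast of 38.0 kcal/mol for the barrier in electronic energy above the minimum at the reactant end of the path at ωB97M-V/def2-TZVP//B3LYP-D3(BJ)/def2-SVP in the gas phase lies 18.0 kcal/mol under the calculated value.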